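What can be read off the drawing before any number is asked for? The reactant `C[CH:4]1C([C:6](O)=[O:9])[CH:5]1[NH2:8]` is a three-membered carbon ring. C4 carries a methyl group, C5 carries the amino group with N8 and H8, and the third ring carbon carries the carboxylic acid group, whose carbon is C6 and whose carbonyl oxygen is O9. The product `[H]/[N:8]=[CH:5]/C1[C:6](O)([OH:9])[CH:4]1C` again holds a three-membered ring, now made of C4, C6 and that third carbon. C6 bears two hydroxyl groups there, and C5 stands outside the ring. In the list of changes, C5-C4 breaks and C4-C6 forms, N8-H8 breaks and O9-H8 forms. C5-N8 rises to a double bond, and C6-O9 drops to a single bond. The reacting atoms make up a ring of six atoms at the transition state.

What would somebody say who has only these drawings? The forecaster pictured the lone pair on nitrogen pushing toward C5 as the ring bond stretches, and it reasoned that C4 would then add to the carboxyl carbon. It reasoned that negative charge on O9 should appear only once that addition has gone some way, so the hydrogen was expected to cross afterwards. From this the forecaster concluded that C4-C6 would change before O9-H8, and it expected one saddle point on a path with two recognisable stages. The forecaster judged the product to be the poorer in energy, and it guessed a central transition state. It expected the shift of a carbon onto a carbonyl group with a hydrogen relay to be costly.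

Before any of this can be tested, two conventions have to be known. For the energies, the level is B3LYP-D3(BJ)/def2-SVP in the gas phase and the energies are given in electronic energy, unless something else is named; a barrier is counted from the minimum at the reactant end of the path. For the bonds, the bond orders are of Wiberg's kind, in the IAO basis.

The ring bond is the thing to look at in the middle of the path, next to the contact between C4 and the carboxyl carbon. There, 50% into the stretch of the path in which the bonds change, the electronic energy at B3LYP-D3(BJ)/def2-SVP in the gas phase stands at 46.8 kcal/mol above the minimum at the reactant end of the path; C4-C6 is 2.20 Å long (bond order 0.17), O9-H8 is 1.84 Å long (0.07), C5-C4 is 2.24 Å long (0.49), N8-H8 is 1.02 Å long (0.82). What does the sequence of the carbon bonds look like? Along the path C4-C6 lags behind C5-C4. And the hydrogen, set against the ring bond? Along the path C5-C4 changes before N8-H8, and along the path N8-H8 and O9-H8 change together.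

Where does the top of the path lie? The transition state comes at 74% of the stretch of the path in which the bonds change. The point right beside it is the place to ask where H8 stands between its two partners: 75% into the stretch of the path in which the bonds change, the electronic energy at B3LYP-D3(BJ)/def2-SVP in the gas phase stands at 55.5 kcal/mol above the minimum at the reactant end of the path; C4-C6 is 1.84 Å long (bond order 0.53), O9-H8 is 1.58 Å long (0.19), C5-C4 is 2.38 Å long (0.24), N8-H8 is 1.09 Å long (0.70).

How high is the top? The calculation finds a barrier in electronic energy above the minimum at the reactant end of the path at B3LYP-D3(BJ)/def2-SVP in the gas phase that comes to 55.6 kcal/mol. On the same geometries, a single-point energy yields a barrier in electronic energy above the minimum at the reactant end of the path at ωB97M-V/def2-TZVP//B3LYP-D3(BJ)/def2-SVP in the gas phase that comes to 61.0 kcal/mol.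

Now the four commitments can be settled. On the height, the blind forecast of 45.0 kcal/mol for the barrier in electronic energy above the minimum at the reactant end of the path at B3LYP-D3(BJ)/def2-SVP in the gas phase was 10.6 kcal/mol too low. The blind forecast that the transition state would be central holds: judged by how far the bond changes have come, the transition state is central. As to the new carbon bond and the new bond to oxygen: the forecast that C4-C6 would change before O9-H8 along the path has the numbers leaning in its favour: they put C4-C6 ahead, though not by enough on every measure for a firm call. The form of the path remains, and the forecast that the path would run in two stages does not hold: the path has a single stage.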